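Let us begin with what we have on the board: `N#C[C:8](=[O:2])[CH2:4][B:6]1OCCCO1>>N#C[C:8]([O:2][B:6]1OCCCO1)=[CH2:4]`. C8 carries the cyano group and the carbonyl oxygen O2. Beside C8 stands the methylene carbon C4, and C4 carries B6. The ring around boron has six members, two of them oxygen. Reading across the arrow, B6-O2 forms and B6-C4 breaks, while C4-C8 rises to a double bond and C8-O2 drops to a single bond.

As drawn, from left to right, this step is a 1,3-shift of boron from carbon to oxygen in an alpha-boryl ketone.

What should we make of that from the structures alone? The forecaster reasoned that a strong boron-oxygen bond would replace a weaker boron-carbon bond. It expected the new carbon-carbon double bond to be conjugated with the cyano group. It thought the cyano group should spread the density gathering at C4 and C8. The forecaster concluded that the step should run clearly downhill.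

For the climb, the forecaster argued that the two ring oxygens would donate into the empty orbital on boron. That donation should make boron a weaker Lewis acid toward O2. The cyano group was thought to reduce the reach of O2 as well. Against this, the forecaster pictured B6 and O2 as close enough to find each other. It also expected the polarised bond at C4 to ease the cleavage.

Before any energy, we agree on our terms: here the level is ωB97M-V/def2-TZVP//B3LYP-D3(BJ)/def2-SVP in the gas phase, energies are told in electronic energy and a barrier is measured from the reactant at its lowest located minimum, save where something else is named. For the climb to the saddle point, the calculation gives a barrier that comes to 33.7 kcal/mol above the reactant at its lowest located minimum, in electronic energy at ωB97M-V/def2-TZVP//B3LYP-D3(BJ)/def2-SVP in the gas phase. The blind forecast of 22.0 kcal/mol for the barrier in electronic energy above the reactant at its lowest located minimum at ωB97M-V/def2-TZVP//B3LYP-D3(BJ)/def2-SVP in the gas phase turned out 11.7 kcal/mol too low.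

Now we walk through the kinds of energy. We start with zero-point energy, which brings a barrier that comes to 32.2 kcal/mol above the reactant at its lowest located minimum, in electronic energy with zero-point energy at ωB97M-V/def2-TZVP//B3LYP-D3(BJ)/def2-SVP in the gas phase. Enthalpy comes next, with a barrier that comes to 31.9 kcal/mol above the reactant at its lowest located minimum, in enthalpy at ωB97M-V/def2-TZVP//B3LYP-D3(BJ)/def2-SVP in the gas phase. For free energy with harmonic modes we write down a barrier that comes to 33.4 kcal/mol above the reactant at its lowest located minimum, in free energy (harmonic, 1 atm) at ωB97M-V/def2-TZVP//B3LYP-D3(BJ)/def2-SVP in the gas phase. Treating the low modes after Grimme, we arrive at a barrier that comes to 33.0 kcal/mol above the reactant at its lowest located minimum, in free energy (low modes after Grimme, 1 atm) at ωB97M-V/def2-TZVP//B3LYP-D3(BJ)/def2-SVP in the gas phase.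

A standard state is the reference concentration at which every dissolved species is taken to stand when a free energy is quoted. With harmonic modes, this choice leaves us a barrier that comes to 33.4 kcal/mol above the reactant at its lowest located minimum, in free energy (harmonic, 1 M) at ωB97M-V/def2-TZVP//B3LYP-D3(BJ)/def2-SVP in the gas phase. With the Grimme treatment, we note a barrier that comes to 33.0 kcal/mol above the reactant at its lowest located minimum, in free energy (low modes after Grimme, 1 M) at ωB97M-V/def2-TZVP//B3LYP-D3(BJ)/def2-SVP in the gas phase.

Now, where does the step lead? The path ends with a reaction energy of -13.5 kcal/mol between the minima at the two ends of the path, in electronic energy at ωB97M-V/def2-TZVP//B3LYP-D3(BJ)/def2-SVP in the gas phase. The geometry level shows a reaction energy of -15.0 kcal/mol between the minima at the two ends of the path, in electronic energy at B3LYP-D3(BJ)/def2-SVP in the gas phase. Our last entry is a reaction energy of -13.1 kcal/mol between the reactant and the product, each at its lowest located minimum, in electronic energy at ωB97M-V/def2-TZVP//B3LYP-D3(BJ)/def2-SVP in the gas phase. The blind forecast of -20.0 kcal/mol for the reaction energy in electronic energy between the reactant and the product, each at its lowest located minimum at ωB97M-V/def2-TZVP//B3LYP-D3(BJ)/def2-SVP in the gas phase turned out 6.9 kcal/mol too low.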